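`CC(C)(C)[C:5]([CH2:4][O:2][CH:7]=[CH2:1])=[CH2:8]`

Both starting materials carry a vinyl group, C1 and C7, on the oxygen O2, and both run from O2 through the methylene C4 to C5, which holds a methylene end, C8. On C5 sits the one thing that differs: a tert-butyl group in `[CH2:1]=[CH:7][O:2][CH2:4][C:5](=[CH2:8])C(C)(C)C`, an acetoxy group in `[CH2:1]=[CH:7][O:2][CH2:4][C:5](=[CH2:8])OC(C)=O`. The tert-butyl group reaches C5 through a carbon, the acetoxy group through an oxygen.

The reaction is a Claisen rearrangement, written out for the tert-butyl member as `CC(C)(C)[C:5]([CH2:4][O:2][CH:7]=[CH2:1])=[CH2:8]>>CC(C)(C)[C:5](=[CH2:4])[CH2:8][CH2:1][CH:7]=[O:2]`. C1-C8 forms and O2-C4 breaks. C7-O2 rises to a double bond, giving an aldehyde at C7, and C1-C7 drops to a single bond. C5-C8 drops to a single bond, and C4-C5 rises to a double bond. The varied group therefore stands on neither C1-C8 nor O2-C4. Its carbon, C5, sits next to C8, the carbon that gains a bond, and next to C4, the carbon that loses one.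

That leaves plain questions for anyone choosing between these two substrates. What does the swap do to the barrier, and by how much? At the transition state, what happens to C1-C8 on one side of C5, and to O2-C4 on the other?

The level is ωB97M-V/def2-TZVP//B3LYP-D3(BJ)/def2-SVP in the gas phase and the energies are given in electronic energy, unless something else is named; a barrier is counted from the reactant at its lowest located minimum. On the barrier itself, going from the tert-butyl member to the acetoxy member raises the barrier in electronic energy above the reactant at its lowest located minimum at ωB97M-V/def2-TZVP//B3LYP-D3(BJ)/def2-SVP in the gas phase by 1.8 kcal/mol, from 33.2 kcal/mol to 35.0 kcal/mol.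

Now the transition state of each member, one bond at a time. Start with C1-C8, the new bond at the carbon beside the varied group. C1-C8 at the transition state of the tert-butyl member, 2.35 Å, is longer than that bond at the transition state of the acetoxy member, 2.31 Å. Then comes O2-C4, the bond that breaks at the carbon on the other side of C5. O2-C4 at the transition state of the acetoxy member, 1.90 Å, is shorter than that bond at the transition state of the tert-butyl member, 1.94 Å.

Within each member, which of the two bonds has come further? The bond orders are of Wiberg's kind, in the IAO basis, at B3LYP-D3(BJ)/def2-SVP. O2-C4 is further along than C1-C8 at the transition state of the tert-butyl member, and at the transition state of the acetoxy member, C1-C8 is less advanced than O2-C4. Across the pair, the two members are about the same in the share of its change in bond order that C1-C8 has made and the share of its change in bond order that O2-C4 has made, all at the transition state. As for the place of the saddle point on the path, the transition state is central in both members.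

Where does the step end? The tert-butyl member comes to a reaction energy for the tert-butyl member of -17.2 kcal/mol in electronic energy between the separate, relaxed molecules of the two sides at ωB97M-V/def2-TZVP//B3LYP-D3(BJ)/def2-SVP in the gas phase. The acetoxy member has a reaction energy for the acetoxy member of -18.2 kcal/mol in electronic energy between the separate, relaxed molecules of the two sides at ωB97M-V/def2-TZVP//B3LYP-D3(BJ)/def2-SVP in the gas phase.

Beside the first pair of barriers stands a second pair: the barrier in electronic energy above the reactant at its lowest located minimum at B3LYP-D3(BJ)/def2-SVP in the gas phase for the acetoxy member, 29.5 kcal/mol, is higher than that for the tert-butyl member, 28.3 kcal/mol.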